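`[CH2:5]=[CH:7][O-:1].C/[CH:9]=[CH:3]/[CH:2]=[O:6]`

Start at the reactant end of the path, where two separate molecules stand and C5 and C9 are still unconnected. The reaction as drawn is `[CH2:5]=[CH:7][O-:1].C/[CH:9]=[CH:3]/[CH:2]=[O:6]>>C[C@H:9]([CH2:5][CH:7]=[O:1])/[CH:3]=[CH:2]/[O-:6]`. As drawn, from left to right, this step is a Michael addition of an enolate or phenolate through carbon.

Take the left-hand partner first. `[CH2:5]=[CH:7][O-:1]` is a two-carbon enolate: C5 is a methylene end, double-bonded to C7, and C7 carries O1, which holds the negative charge. The other partner, `C/[CH:9]=[CH:3]/[CH:2]=[O:6]`, is a four-carbon aldehyde. A methyl group sits on C9, C9 is double-bonded to C3, C3 is single-bonded to C2, and C2 is double-bonded to O6.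

Now read the right-hand side, `C[C@H:9]([CH2:5][CH:7]=[O:1])/[CH:3]=[CH:2]/[O-:6]`. C9 carries the methyl group, C3 and a new bond to C5. The one bond that forms as drawn is C5-C9. On the enolate side, C5-C7 drops to a single bond and C7-O1 rises to a double bond, so O1 is now an aldehyde oxygen without charge. On the other side, C9-C3 drops to a single bond, C3-C2 rises to a double bond and C2-O6 drops to a single bond, so the negative charge now stands on O6.

A chemist planning this step wants to know where the pass lies, how high it is and how much of the bond change has happened at the top. For those numbers, barriers are counted from the complex of the two partners; unless something else is named they are given in electronic energy, in a conductor-like polarizable continuum model of dimethyl sulfoxide, at B3LYP-D3(BJ)/ma-def2-SVP (with p functions on hydrogen); the geometries were optimised in that medium too. Bond orders are Wiberg bond orders in the IAO basis. The path runs in one stage.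

Where does the transition state lie? The transition state comes at 49% of the stretch of the path in which the bonds change. The bond to watch at that spot is C5-C9: 49% into the stretch of the path in which the bonds change, the electronic energy at B3LYP-D3(BJ)/ma-def2-SVP (with p functions on hydrogen) in a conductor-like polarizable continuum model of dimethyl sulfoxide stands at 4.7 kcal/mol above the complex of the two partners; C5-C9 is 2.30 Å long (bond order 0.32).

How high is the barrier? The calculation gives a barrier in electronic energy above the complex of the two partners at B3LYP-D3(BJ)/ma-def2-SVP (with p functions on hydrogen) in a conductor-like polarizable continuum model of dimethyl sulfoxide that comes to 4.7 kcal/mol. Beside it stands a barrier in electronic energy above the complex of the two partners at ωB97M-V/def2-TZVP//B3LYP-D3(BJ)/ma-def2-SVP (with p functions on hydrogen) in a conductor-like polarizable continuum model of dimethyl sulfoxide that comes to 10.1 kcal/mol.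

How far has the bond change come at the transition state? Judged by how far the bond change has come at the transition state, 33% (under 40% early, over 60% late), the transition state is early; the per cent of the stretch says where it lies on the way, which is another measure.

At what point on the path is C5-C9 half changed? C5-C9 is half changed at 62% of the stretch of the path in which the bonds change.

Then look at C5-C9 once more, along with the energy: 74% into the stretch of the path in which the bonds change, the electronic energy at B3LYP-D3(BJ)/ma-def2-SVP (with p functions on hydrogen) in a conductor-like polarizable continuum model of dimethyl sulfoxide stands at 0.8 kcal/mol above the complex of the two partners; C5-C9 is 1.96 Å long (bond order 0.66).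

The point at 74% of that stretch is not the path's end: its energy stands 13.4 kcal/mol above the minimum at the product end of the path. The step comes with a -12.6 kcal/mol reaction energy in electronic energy between the minima at the two ends of the path at B3LYP-D3(BJ)/ma-def2-SVP (with p functions on hydrogen) in a conductor-like polarizable continuum model of dimethyl sulfoxide.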